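Which bonds have to be made and broken in `[H]/N=[C:4](/C/[N:5]=[CH:2]/C)[NH:7]C>>[H]/N=[C:4]1/C[N:5]1[CH:2](C)[NH:7]C`? N7-C2 forms and N7-C4 breaks in the same step. C4-N5 forms as well, and C2-N5 drops to a single bond. Steps of two public data sets, computed anew, with the same pattern of forming, breaking and order-changing bonds between the same elements make up its class. What is the reactant? It is one molecule, with no partner, so start at C4. This atom is the carbon of an amidine: it carries a double bond to a nitrogen with one hydrogen, a single bond to N7, and a methylene group. N7 bears one hydrogen and one methyl group. The methylene group leads on to N5, and N5 is the nitrogen of an imine, double-bonded to C2. C2 bears one hydrogen and one methyl group. Where do you find the four reacting atoms, then? All of them lie in this one chain, with the methylene group between C4 and N5. What shape do the reacting atoms take at the saddle point? They form a ring of four atoms: N7, C2, N5 and C4. And what is new in the product? A three-membered ring of C4, the methylene carbon and N5, with the double bond from C4 to its nitrogen standing outside the ring. N5 now bears C2, and C2 now bears N7 beside its hydrogen and its methyl group. Barriers from the minimum at the reactant end of the path, in electronic energy, in the gas phase, on geometries optimised at B3LYP-D3(BJ)/def2-SVP. At M06-2X/def2-TZVP this step's barrier is 65.1 kcal/mol, at ωB97M-V/def2-TZVP 64.6 kcal/mol: a move by -0.5 kcal/mol. The class's own record, 101 steps computed alike: a median move of -0.8 kcal/mol, eight of ten from -1.9 kcal/mol to +0.4 kcal/mol: this step lies inside that span. A next step of this class computed alike: its barrier at M06-2X/def2-TZVP plus the class's median, give or take 1.2 kcal/mol, is what to expect at ωB97M-V/def2-TZVP: it held in eight of ten or more of these steps. On this step itself 65.1 kcal/mol with the median added gives 64.3 kcal/mol, 0.3 kcal/mol from the 64.6 kcal/mol at ωB97M-V/def2-TZVP: within that allowance; taken as it is, the barrier at M06-2X/def2-TZVP misses that at ωB97M-V/def2-TZVP by 0.5 kcal/mol; this step is itself among the 101 steps counted.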